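The forecaster saw the structures, the bonds that change, the level of theory and the medium, and it saw no number of the calculation. The reaction as drawn is `FC(F)(F)/[CH:8]=[CH:5]/[CH:1]=[CH2:7].CO/[CH:2]=[CH:9]/C=O>>CO[C@@H:2]1[C@@H:8](C(F)(F)F)[CH:5]=[CH:1][CH2:7][C@H:9]1C=O`. As drawn, from left to right, this step is a Diels-Alder reaction. Partner A is `[CH2:7]=[CH:1]/[CH:5]=[CH:8]/C(F)(F)F`, which bears C1, C5, C7 and C8, and partner B is `CO/[CH:2]=[CH:9]/C=O`, which bears C2 and C9. The trifluoromethyl group stands on C8, and C7 is a methylene end. In partner B, C2 carries the methoxy group and C9 carries the formyl group. Two bonds form, C7-C9 and C8-C2, and a ring of six atoms closes in the product. C1-C5 rises to a double bond, while C7-C1, C5-C8 and C9-C2 drop to single bonds.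

The forecaster reasoned that the trifluoromethyl group would drain electron density from partner A. It expected the methoxy group to feed electron density into the double bond of partner B and largely cancel the pull of the aldehyde. The forecaster concluded that neither direction of electron flow would be clearly favoured. It expected the electronic barrier to stand noticeably above that of an unsubstituted pair of partners. It reasoned that the loss of translational and rotational freedom would add an entropic cost on top. The forecaster inferred a figure for the free-energy barrier from these two costs.

The forecaster then turned to the two new bonds. It argued that C8-C2 would join two carbons that each bear a substituent. It reasoned that the oxygen lone pair would make C2 reluctant to bond. It pictured C9 as the nucleophilic end and C7 as the electrophilic end in the alternative electronic view. The forecaster concluded that C7-C9 would be the shorter bond at the transition state and that C8-C2 would stay long. The forecaster judged that a barrier of that height with bonds still extended would put the transition state at a central position.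

For the energies, the level is ωB97M-V/def2-TZVP//B3LYP-D3(BJ)/def2-SVP in the gas phase, the energies are given in free energy (low modes after Grimme, 1 M) and a barrier is counted from the separated molecules, unless something else is named. The calculation places the step at a 39.8 kcal/mol barrier in free energy (low modes after Grimme, 1 M) above the separated molecules at ωB97M-V/def2-TZVP//B3LYP-D3(BJ)/def2-SVP in the gas phase. The blind forecast of 32.0 kcal/mol for the barrier in free energy (low modes after Grimme, 1 M) above the separated molecules at ωB97M-V/def2-TZVP//B3LYP-D3(BJ)/def2-SVP in the gas phase came out 7.8 kcal/mol too low. The step as a whole carries a -20.2 kcal/mol reaction energy in free energy (low modes after Grimme, 1 M) between the separate, relaxed molecules of the two sides at ωB97M-V/def2-TZVP//B3LYP-D3(BJ)/def2-SVP in the gas phase.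

The frontier orbitals of the two molecules come next. Partner A has the HOMO of partner A at -7.2 eV at B3LYP-D3(BJ)/def2-SVP and the LUMO of partner A at -1.8 eV at B3LYP-D3(BJ)/def2-SVP. Partner B has the HOMO of partner B at -6.7 eV at B3LYP-D3(BJ)/def2-SVP and the LUMO of partner B at -1.4 eV at B3LYP-D3(BJ)/def2-SVP. Between the two pairings, the gap from the HOMO of partner A to the LUMO of partner B at B3LYP-D3(BJ)/def2-SVP, 5.8 eV, is larger than the gap from the HOMO of partner B to the LUMO of partner A at B3LYP-D3(BJ)/def2-SVP, 5.0 eV.

The transition state in question is the endo one, with the formyl group s-cis to the C9-C2 double bond, and the reacting atoms form a ring of six atoms there. The path ends at a C7-C9 distance of 1.55 Å at the product end of the path and a C8-C2 distance of 1.55 Å. The saddle point on the way there has a C7-C9 distance of 2.25 Å at the transition state. The forecast of 2.15 Å for C7-C9 came out 0.10 Å too short, which counts as a hit. For the other new bond, the optimised structure has a C8-C2 distance of 2.16 Å. The forecast of 2.45 Å for C8-C2 came out 0.29 Å too long. The forecast that C7-C9 would be the shorter new bond at the transition state does not hold.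

Distances are one measure of progress, and bond orders are another. Here, bond orders are Wiberg bond orders in the IAO basis and charges are IAO charges, at B3LYP-D3(BJ)/def2-SVP. The saddle point shows C7-C9 with a bond order of 0.36 at the transition state and C8-C2 with a bond order of 0.41. C7-C9 stands at 37% of its change in bond order, and C8-C2 stands at 43% of its change in bond order. The two forming bonds have made 40% of their change in bond order on average, with a synchronicity of 0.93 at the transition state. Partner A contributes C1-C5 with a bond order of 1.43 at the transition state, C7-C1 with a bond order of 1.46 and C5-C8 with a bond order of 1.41. Partner B contributes C9-C2 with a bond order of 1.31. The two molecules at this point carry a net charge of 0.00 e on partner A at the transition state and a net charge of 0.00 e on partner B at the transition state. Along the path the bonds change in one stage. As to the position of the transition state on the path, the blind forecast that the transition state would be central does not hold: the transition state is early.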